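A: On seeing `CC(=O)c1ccc(/[N:1]=[CH:8]/[O:9][C:4](C)=O)cc1>>CC(=O)c1ccc([N:1]([C:4](C)=O)[CH:8]=[O:9])cc1`, the forecaster thought of an acetyl group that would move from O9 to N1.

B: What can be read off the drawings before anyone reasons?

A: In the reactant, C8 carries O9 and a double bond to N1, and O9 carries the acetyl group through C4. N1 bears a benzene ring with a second acetyl group para to it. In the product, N1 carries that ring, the migrating acetyl group and C8, and C8 is a formyl carbon double-bonded to O9. So N1-C4 forms, O9-C4 breaks, C8-O9 rises to a double bond and C8-N1 drops to a single bond.

B: And the name of the step?

A: As drawn, from left to right, this step is a Mumm rearrangement.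

B: What did the forecaster picture at the saddle point?

A: The forecaster pictured the lone pair of N1 attacking C4 with the bond from C4 to O9 loosening. The forecaster expected both bonds to be partial there. It reasoned that the product would be the more stable side, with nitrogen conjugated to two carbonyls. A transition state roughly midway should go with that energy release and the cyclic geometry.

B: How did that translate into the two distances?

A: The forecaster expected N1-C4 to be still somewhat long and O9-C4 to be stretched by a comparable amount. The forecaster reasoned that O9-C4 would be slightly the shorter because oxygen would be the smaller atom and nitrogen would only be beginning to engage.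

B: And the height of the climb?

A: The forecaster judged the cyclic arrangement to be the main source of the barrier. It reasoned that the para-acetyl group would pull density out of the lone pair and make N1 a weaker nucleophile. The forecaster expected that to push the barrier up.

B: Then to the calculation. What are its terms?

A: The level is ωB97M-V/def2-TZVP//B3LYP-D3(BJ)/def2-SVP in the gas phase and the energies are given in electronic energy, unless something else is named; a barrier is counted from the reactant at its lowest located minimum. The step carries a reaction energy in electronic energy between the separate, relaxed molecules of the two sides at ωB97M-V/def2-TZVP//B3LYP-D3(BJ)/def2-SVP in the gas phase that comes to -10.9 kcal/mol.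

B: How high is the saddle point?

A: With the saddle point and the minima on both sides kept as optimised at B3LYP-D3(BJ)/def2-SVP, the barrier in electronic energy above the reactant at its lowest located minimum in the gas phase comes to 22.3 kcal/mol at B3LYP-D3(BJ)/def2-SVP, 27.5 kcal/mol at M06-2X/def2-TZVP, 22.8 kcal/mol at PBE0-D3(BJ)/def2-SVP, 25.0 kcal/mol at ωB97X-D/def2-TZVP and 24.9 kcal/mol at ωB97M-V/def2-TZVP. The blind forecast of 33.0 kcal/mol for the barrier in electronic energy above the reactant at its lowest located minimum at ωB97M-V/def2-TZVP//B3LYP-D3(BJ)/def2-SVP in the gas phase lies 8.1 kcal/mol over the calculated value.

B: Where does the leaving oxygen stand?

A: The optimised structures have O9-C4 measuring 1.41 Å at the reactant end of the path and O9-C4 measuring 1.83 Å at the transition state. For this breaking bond, the forecast of 1.85 Å for O9-C4 is 0.02 Å longer than the calculated value and counts as a hit.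

B: And the incoming nitrogen?

A: The computed path has N1-C4 measuring 1.43 Å at the product end of the path and N1-C4 measuring 1.95 Å at the transition state. The forecast of 1.95 Å for N1-C4 is exactly the calculated value and counts as a hit.

B: What do the bond orders and charges add?

A: Bond orders are Wiberg bond orders in the IAO basis and charges are IAO charges, at B3LYP-D3(BJ)/def2-SVP. The saddle point carries an N1-C4 bond order of 0.38 at the transition state and an O9-C4 bond order of 0.42. The bonds to C8 show a C8-O9 bond order of 1.39 and a C8-N1 bond order of 1.50. O9 carries a charge of -0.31 e on O9 at the reactant end of the path and then a charge of -0.42 e on O9 at the transition state. N1 has a charge of -0.31 e on N1 at the reactant end of the path and then a charge of -0.28 e on N1 at the transition state.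

B: How far has each reacting bond come?

A: N1-C4 has covered 37% of the way to its product bond order, and O9-C4 has covered 55% of the way to its product bond order. On average the two forming and breaking bonds stand at 46% of their change in bond order.

B: So where on the path does the saddle point sit?

A: The blind forecast that the transition state would be central holds: the saddle point is central.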